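In `CCC[C@@H:3]([CH2:6]C)[O:1][C:4](SC)=[S:7]>>CCC/[CH:3]=[CH:6]\C.CS[C:4](=[O:1])[SH:7]`, C3 carries the oxygen O1, a propyl chain and C6, and C6 carries a methyl group and the hydrogen H6. O1 is bonded to C4, and C4 holds a methylthio group and a double bond to the sulfur S7. As drawn, from left to right, this step is a Chugaev elimination.

What has to change between the two sides? H6-S7 forms, while H6-C6 and C3-O1 break. C6-C3 rises to a double bond, O1-C4 rises to a double bond and C4-S7 drops to a single bond. The atoms C3, O1, C4, S7, H6 and C6 make up the ring of six atoms at the transition state. The products are the alkene `C/C=C\CCC` and `CS[C:4](=[O:1])[SH:7]`, which keeps the methylthio group on C4.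

How high is the saddle point of this step, and what does the word barrier mean for it? One saddle point can carry several numbers, all of them correct. The convention comes before the height. Unless something else is named, barriers are counted from the reactant at its lowest located minimum and given in electronic energy, in the gas phase, at ωB97M-V/def2-TZVP//B3LYP-D3(BJ)/def2-SVP. On that count the saddle point carries a 41.2 kcal/mol barrier in electronic energy above the reactant at its lowest located minimum at ωB97M-V/def2-TZVP//B3LYP-D3(BJ)/def2-SVP in the gas phase.

From where is that climb counted, and is there another place to begin? The path of the step has a minimum at its own reactant end. Beside the figure just given, the saddle point also carries a 35.7 kcal/mol barrier in electronic energy above the minimum at the reactant end of the path at ωB97M-V/def2-TZVP//B3LYP-D3(BJ)/def2-SVP in the gas phase.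

What happens to the height when the structures stay fixed and only the method behind the energy changes? On the geometries optimised at B3LYP-D3(BJ)/def2-SVP, the saddle point's and those of the minima on both sides, the barrier in electronic energy above the reactant at its lowest located minimum in the gas phase comes to 35.2 kcal/mol at B3LYP-D3(BJ)/def2-SVP, 36.7 kcal/mol at B3LYP/6-31G(d), 38.8 kcal/mol at ωB97X-D/6-311+G(d,p) and 41.2 kcal/mol at ωB97M-V/def2-TZVP. Each of the next two comparisons starts from the method that produced the geometries. Going from B3LYP-D3(BJ)/def2-SVP to B3LYP/6-31G(d)//B3LYP-D3(BJ)/def2-SVP, in electronic energy in the gas phase, raises the barrier, counted from the reactant at its lowest located minimum, by 1.5 kcal/mol. Likewise, going from B3LYP-D3(BJ)/def2-SVP to ωB97X-D/6-311+G(d,p)//B3LYP-D3(BJ)/def2-SVP, in electronic energy in the gas phase, raises the barrier, counted from the reactant at its lowest located minimum, by 3.6 kcal/mol.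

Where does the step lead once the saddle point is passed? The step has a reaction energy of 7.2 kcal/mol in electronic energy between the minima at the two ends of the path at ωB97M-V/def2-TZVP//B3LYP-D3(BJ)/def2-SVP in the gas phase. The path also shows a reaction energy of 6.8 kcal/mol in electronic energy between the minima at the two ends of the path at B3LYP-D3(BJ)/def2-SVP in the gas phase.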